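Start with the groups on and next to the reacting atoms, which you can read straight off the drawn reaction: `O=[S@@:5]1[CH2:7][C:8](c2ccccc2Cl)=[CH:4][CH2:3][O:6]1>>O=[S:5]=[O:6].Clc1ccccc1[C:8](=[CH2:7])[CH:4]=[CH2:3]`. As drawn, from left to right, this step is a retro-hetero-Diels-Alder loss of sulfur dioxide from a sultine to a diene. What does the ring hold? It has six members, in the order S5, C7, C8, C4, C3, O6, and O6 is joined back to S5. S5 carries a further oxygen, doubly bonded and unlabelled, and the drawing gives this sulfur a defined configuration. Its other two neighbours are O6 and the methylene carbon C7. Next to C7 stands C8, which carries the ortho-chlorophenyl group and no hydrogen. The chlorine sits on the aryl ring, on the carbon next to the one joined to C8, and no bond to it changes. C8 is doubly bonded to C4, and C4 bears one hydrogen. C3 is a methylene carbon, joined to C4 on one side and to O6 on the other. Which bonds break? Two of them: C7-S5 and C3-O6, one at each methylene carbon. What happens to the rest? C7-C8 rises to a double bond, C4-C3 rises to a double bond, and O6-S5 rises to a double bond, while C8-C4 drops to a single bond. Does any hydrogen move? No: C7 and C3 hold two each on both sides of the arrow, and C4 holds one. What is new on the right is that the ring is gone: S5 and O6 leave as sulfur dioxide, `O=S=O`, and the four carbons remain as the open diene `[CH2:3]=[CH:4][C:8](=[CH2:7])c1ccccc1Cl`, with C7 and C3 as its terminal methylene carbons and the aryl group on the inner carbon C8. Both barriers are electronic energies in the gas phase, counted from the reactant at its lowest located minimum, on geometries from B3LYP-D3(BJ)/def2-SVP. This step's barrier reads 19.6 kcal/mol at B3LYP-D3(BJ)/def2-SVP and 24.4 kcal/mol at ωB97M-V/def2-TZVP, a move by +4.8 kcal/mol. Its class, 105 steps computed alike, has a median of +4.9 kcal/mol for that change, with eight of ten from +3.5 kcal/mol to +7.6 kcal/mol: this step lies inside that span. For a next step of this class computed alike: add the class's median to the barrier at B3LYP-D3(BJ)/def2-SVP and allow for 2.7 kcal/mol: in eight of ten or more of these steps the sum lay that near the barrier at ωB97M-V/def2-TZVP. This step's own sum, 24.5 kcal/mol, misses its barrier at ωB97M-V/def2-TZVP by 0.1 kcal/mol: within the allowance; taken as it is, the barrier at B3LYP-D3(BJ)/def2-SVP misses that at ωB97M-V/def2-TZVP by 4.8 kcal/mol; this step is one of the 105 steps counted.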